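Take the drawn structures and read off what sits on or next to the reacting atoms: `COC(=O)[c:4]1[cH:3][cH:2]oc(=O)[cH:9]1.C[C:7]#[CH:6]>>COC(=O)[C:4]1=[CH:3][C@@H:2]2OC(=O)[C@H:9]1[CH:6]=[C:7]2C`. The step drawn here, read from left to right, is a Diels-Alder reaction of a 2-pyrone with an alkyne. What do you see on the pyrone? Its six-membered ring holds C2, C3, C4 and C9, one ring oxygen and one carbonyl carbon. C2 carries a hydrogen and is bonded to the ring oxygen. C9 carries a hydrogen and is bonded to the carbonyl carbon. Between them lie C3, with its hydrogen, and C4, which bears the methyl ester group and is the neighbour of C9. And the alkyne? Its two ends are unlike: C6 is the terminal carbon and carries a hydrogen, while C7 carries the methyl group.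

Which atoms join? C9-C6 forms, and C2-C7 forms. The hydrogen-bearing C6 meets C9, the neighbour of the ester-bearing C4, and the methyl-bearing C7 meets C2, the carbon on the ring oxygen. What of the other bonds? Write the pyrone with its two carbon-carbon double bonds, C3-C2 and C9-C4. C3-C2 drops to a single bond, C9-C4 drops to a single bond, and C4-C3, single as drawn, rises to a double bond. C6-C7, a triple bond in the alkyne, is a double bond in the product.

What is new in `COC(=O)[C:4]1=[CH:3][C@@H:2]2OC(=O)[C@H:9]1[CH:6]=[C:7]2C`? A six-membered carbon ring runs through C2, C3, C4, C9, C6 and C7, and the ring oxygen and the carbonyl carbon now form a two-atom bridge across it, between C2 and C9. C2 now bears a hydrogen, the oxygen, C3 and C7; C9 bears a hydrogen, the carbonyl carbon, C4 and C6.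

Barriers from the separated molecules, in electronic energy, in the gas phase, on geometries optimised at B3LYP-D3(BJ)/def2-SVP. From B3LYP-D3(BJ)/def2-SVP to B3LYP-D3(BJ)/def2-TZVP this step's barrier goes from 18.5 kcal/mol to 21.3 kcal/mol: by +2.8 kcal/mol. Of its class 163 steps are computed alike: for them that move has a median of +3.7 kcal/mol, and eight of ten lie between +2.9 kcal/mol and +4.6 kcal/mol: this step lies under the lower end of that span. What to allow for on a next step of this class computed alike: 0.9 kcal/mol around the barrier at B3LYP-D3(BJ)/def2-SVP with the class's median added, as in eight of ten or more of these steps. On this step itself 18.5 kcal/mol with the median added gives 22.2 kcal/mol, 0.9 kcal/mol from the 21.3 kcal/mol at B3LYP-D3(BJ)/def2-TZVP: within that allowance; the allowance is the longer of the span's two sides, so a step beyond the span's nearer end can still lie within the allowance; without the median added the miss is 2.8 kcal/mol; this step is one of the 163 steps counted.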